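How high is the barrier of this shift, when one saddle point can be quoted as several different numbers?

Look first at what the drawing holds: `CO[CH:9](OC)[C@@:6]([O-:5])([OH:4])[C:1](C)=[O:7]>>CO[CH:9](OC)[C@:1](C)([C:6](=[O:5])[OH:4])[O-:7]`. On the left, C6 bears the negatively charged oxygen O5 and the hydroxyl oxygen O4, and it holds the dimethoxymethyl group through C9. Next to it stands C1, a ketone carbon with a methyl group and the carbonyl oxygen O7. On the right, C9 is bonded to C1, O7 carries the negative charge, and C6 is a carboxylic acid carbon. So C9-C1 forms and C6-C9 breaks in the same step. O5-C6 rises to a double bond, and C1-O7 drops to a single bond.

The step drawn here, read from left to right, is a 1,2-shift of a carbon group in the hydroxide adduct of an aliphatic 1,2-diketone, the migration step of the benzilic acid rearrangement.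

The forecaster reasoned that the alkoxide oxygen O5 would be the engine of the shift. It reasoned that the two methoxy groups would make C9 a poorer migrating carbon than a simple alkyl or aryl group. It expected the methyl group on C1 to deactivate the ketone carbonyl slightly. For the whole step, the forecaster reasoned that the new carboxylic acid carbonyl would supply the driving force. It judged that turning the ketone carbonyl into a tertiary alkoxide would be the cost. It expected the dimethoxymethyl group to stabilise that alkoxide somewhat. It concluded that the step should run downhill.

Let us turn to the calculation. The level is ωB97M-V/def2-TZVP//B3LYP-D3(BJ)/ma-def2-SVP (with p functions on hydrogen) in a conductor-like polarizable continuum model of water and the energies are given in electronic energy, unless something else is named; a barrier is counted from the reactant at its lowest located minimum; the geometries were optimised in that medium too.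

We begin with the bare electronic energy, where the calculation gives a barrier of 26.5 kcal/mol in electronic energy above the reactant at its lowest located minimum at ωB97M-V/def2-TZVP//B3LYP-D3(BJ)/ma-def2-SVP (with p functions on hydrogen) in a conductor-like polarizable continuum model of water. The blind forecast of 14.0 kcal/mol for the barrier in electronic energy above the reactant at its lowest located minimum at ωB97M-V/def2-TZVP//B3LYP-D3(BJ)/ma-def2-SVP (with p functions on hydrogen) in a conductor-like polarizable continuum model of water was 12.5 kcal/mol too low.

Now take the kinds of energy one at a time. With zero-point energy included, the step has a barrier of 25.9 kcal/mol in electronic energy with zero-point energy above the reactant at its lowest located minimum at ωB97M-V/def2-TZVP//B3LYP-D3(BJ)/ma-def2-SVP (with p functions on hydrogen) in a conductor-like polarizable continuum model of water. Enthalpy comes next, with a barrier of 25.5 kcal/mol in enthalpy above the reactant at its lowest located minimum at ωB97M-V/def2-TZVP//B3LYP-D3(BJ)/ma-def2-SVP (with p functions on hydrogen) in a conductor-like polarizable continuum model of water. The harmonic free energy brings a barrier of 26.7 kcal/mol in free energy (harmonic, 1 atm) above the reactant at its lowest located minimum at ωB97M-V/def2-TZVP//B3LYP-D3(BJ)/ma-def2-SVP (with p functions on hydrogen) in a conductor-like polarizable continuum model of water. Seen as a shift, going from electronic energy to free energy (harmonic, 1 atm) at B3LYP-D3(BJ)/ma-def2-SVP (with p functions on hydrogen) in a conductor-like polarizable continuum model of water moves the barrier, counted from the reactant at its lowest located minimum, by 0.2 kcal/mol, which counts as about the same.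

Soft vibrations get a treatment of their own. Grimme's treatment of low modes gives each vibration an entropy between that of a harmonic oscillator and that of a free rotor, closer to the rotor the softer the vibration, while zero-point energy and enthalpy stay harmonic. With those low modes the step shows a barrier of 26.3 kcal/mol in free energy (low modes after Grimme, 1 atm) above the reactant at its lowest located minimum at ωB97M-V/def2-TZVP//B3LYP-D3(BJ)/ma-def2-SVP (with p functions on hydrogen) in a conductor-like polarizable continuum model of water.

The standard state is the last thing to change. The harmonic treatment now shows a barrier of 26.7 kcal/mol in free energy (harmonic, 1 M) above the reactant at its lowest located minimum at ωB97M-V/def2-TZVP//B3LYP-D3(BJ)/ma-def2-SVP (with p functions on hydrogen) in a conductor-like polarizable continuum model of water. The low-mode treatment shows a barrier of 26.3 kcal/mol in free energy (low modes after Grimme, 1 M) above the reactant at its lowest located minimum at ωB97M-V/def2-TZVP//B3LYP-D3(BJ)/ma-def2-SVP (with p functions on hydrogen) in a conductor-like polarizable continuum model of water.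

From where is all this counted? So far the count has begun at the reactant's lowest minimum. The path has a minimum of its own at its reactant end, and from that point the step has a barrier of 24.8 kcal/mol in electronic energy above the minimum at the reactant end of the path at ωB97M-V/def2-TZVP//B3LYP-D3(BJ)/ma-def2-SVP (with p functions on hydrogen) in a conductor-like polarizable continuum model of water.

Where does the step lead?

The step has a reaction energy in electronic energy between the minima at the two ends of the path at ωB97M-V/def2-TZVP//B3LYP-D3(BJ)/ma-def2-SVP (with p functions on hydrogen) in a conductor-like polarizable continuum model of water that comes to -4.7 kcal/mol. It has a reaction energy in electronic energy between the separate, relaxed molecules of the two sides at ωB97M-V/def2-TZVP//B3LYP-D3(BJ)/ma-def2-SVP (with p functions on hydrogen) in a conductor-like polarizable continuum model of water that comes to -4.7 kcal/mol. It shows a reaction energy in electronic energy between the minima at the two ends of the path at B3LYP-D3(BJ)/ma-def2-SVP (with p functions on hydrogen) in a conductor-like polarizable continuum model of water that comes to -4.3 kcal/mol. The blind forecast of -15.0 kcal/mol for the reaction energy in electronic energy between the separate, relaxed molecules of the two sides at ωB97M-V/def2-TZVP//B3LYP-D3(BJ)/ma-def2-SVP (with p functions on hydrogen) in a conductor-like polarizable continuum model of water was 10.3 kcal/mol too low.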